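`C[C@@]1(CO)C[C@@H:8]2[CH:7]=[N:6][C@@:3]1(C)[N:1]=[N:4]2`

To break: C3-N1 and N4-C8. To make: nothing between atoms not already joined. The reaction as drawn: `C[C@@]1(CO)C[C@@H:8]2[CH:7]=[N:6][C@@:3]1(C)[N:1]=[N:4]2>>C[C@@]1(CO)C[CH:8]=[CH:7][N:6]=[C:3]1C.[N:4]#[N:1]`.

The step drawn here, read from left to right, is a retro-Diels-Alder loss of dinitrogen from the bicyclic adduct of an azine and an alkene.

Left side, one molecule, a bicycle with bridgeheads C3 and C8 and three two-atom bridges between them. One bridge is N1 and N4, joined by a double bond. One is N6 and C7, also joined by a double bond, with N6 on C3 and C7 on C8. The third is an unlabelled ring carbon on C3 plus a ring methylene on C8. Each ring of the bicycle has six atoms. C3 carries a methyl group, and C8 and C7 each carry one hydrogen. The unlabelled ring carbon bears a further methyl group and a hydroxymethyl group.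

Right side, two molecules. One is dinitrogen, built from N1 and N4, and N1-N4 rises to a triple bond. The other is a monocycle with six ring atoms, one of them a nitrogen. Its ring atoms are C3, N6, C7, C8, the methylene and the unlabelled carbon. In it, C3-N6 rises to a double bond, C7-N6 drops to a single bond and C8-C7 rises to a double bond.

By reaction energy is meant the difference between the separate, relaxed molecules of the two sides; the energies are electronic, in the gas phase; the two levels differ in how the energy is computed, not in the structures: the geometries are those of B3LYP-D3(BJ)/def2-SVP. This step's reaction energy reads -34.8 kcal/mol at B3LYP/def2-SVP and -28.5 kcal/mol at B3LYP-D3(BJ)/def2-SVP; the shift is +6.3 kcal/mol. In this class, with 538 steps counted, the shift has a median of +5.4 kcal/mol, eight of ten from +4.8 kcal/mol to +5.9 kcal/mol; this step is among those counted and lies over that span. For a further step of this class, add 5.4 kcal/mol to its reaction energy at B3LYP/def2-SVP to estimate the one at B3LYP-D3(BJ)/def2-SVP; 0.6 kcal/mol is the margin, as far as that span reaches from the median; that margin is on the change of level alone. This step by the rule: -34.8 kcal/mol plus 5.4 kcal/mol comes to -29.4 kcal/mol, against -28.5 kcal/mol at B3LYP-D3(BJ)/def2-SVP; the difference, 0.9 kcal/mol, is outside the margin.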